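`C1CC([N+:8]#[C-:3])C1.Cl[c:10]1[n:2][n:9][c:11](Cl)[n:7][n:1]1`

Two bonds have to be made, C3-C10 and C3-C11, and none is drawn as broken. The reaction as drawn is `C1CC([N+:8]#[C-:3])C1.Cl[c:10]1[n:2][n:9][c:11](Cl)[n:7][n:1]1>>Cl[C@@:10]12[C:3](=[N:8]C3CCC3)[C@@:11](Cl)([N:9]=[N:2]1)[N:7]=[N:1]2`. As drawn, from left to right, this step is a [4+1] cycloaddition of an isocyanide to a 1,2,4,5-tetrazine. Both new bonds start from C3, the terminal carbon of the isocyanide, which carries the formal negative charge next to the formally positive N8. N8 bears the cyclobutyl group, a four-membered carbon ring. C3-N8 is drawn as a triple bond in the isocyanide and as a double bond on the product side. C10 and C11 are the two chlorine-bearing carbons of the six-membered tetrazine ring, and they stand opposite each other across it, with N1 and N7 on one side and N2 and N9 on the other. The ring in the reactant thus holds its four nitrogens in two adjacent pairs. Each of the two carbons keeps its chlorine. With C3 bound to both, C10 and C11 are linked by three bridges: C3 alone, the pair N1 and N7, and the pair N2 and N9. Inside the ring the drawing changes as well: N1-N7 and N9-N2 rise to double bonds, and C10-N1, C10-N2, N7-C11 and C11-N9 drop to single bonds. Each of C10 and C11 has four neighbours on the product side: chlorine, C3 and two nitrogens.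

The setting, unless another is named: electronic energy, B3LYP-D3(BJ)/def2-SVP, the gas phase, with a barrier measured from the complex of the two partners. The bond orders are of Wiberg's kind, in the IAO basis. For C3 and the ring carbons C10 and C11, the point at 26% of the stretch of the path in which the bonds change has an electronic energy at B3LYP-D3(BJ)/def2-SVP in the gas phase of 13.3 kcal/mol above the complex of the two partners, with 2.36 Å for C3-C10 (bond order 0.14), 2.31 Å for C3-C11 (0.15). Where does the transition state lie? The transition state comes at 45% of the stretch of the path in which the bonds change. How high is that point? The climb to it comes out as an 18.7 kcal/mol barrier at B3LYP-D3(BJ)/def2-SVP in the gas phase, in electronic energy, above the complex of the two partners. Beside it stands a 20.1 kcal/mol barrier at ωB97M-V/def2-TZVP//B3LYP-D3(BJ)/def2-SVP in the gas phase, in electronic energy, above the complex of the two partners. How far have the two forming bonds come at that point? At the transition state the two forming bonds stand, on average, at 46% of their change in bond order; under 40% counts as early and over 60% as late, so it is central; the per cent of the stretch measures something else, the place on the way. Along the path the bonds change in one stage. At C3 once more, the point at 99% of the stretch of the path in which the bonds change has an electronic energy at B3LYP-D3(BJ)/def2-SVP in the gas phase of 7.5 kcal/mol above the complex of the two partners, with 1.64 Å for C3-C10 (bond order 0.76), 1.62 Å for C3-C11 (0.77). At 99% of that stretch the path is not yet at its end: the energy there lies 2.7 kcal/mol above the minimum at the product end of the path. The calculation gives a reaction energy of 4.8 kcal/mol at B3LYP-D3(BJ)/def2-SVP in the gas phase, in electronic energy, between the minima at the two ends of the path.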